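A: In `[CH2:5]=[CH:6][CH2:7][O:9][c:2]1cc[cH:11][c:4](-c2ccc(Cl)cc2)[cH:10]1` the oxygen O9 sits on the ring carbon C2 and carries the allyl chain through C7. Next to C2 stands C10, a ring carbon with one hydrogen. Next to C10 stands C4, which bears the chlorophenyl group.

B: What has to happen at those atoms?

A: C10-C5 forms and O9-C7 breaks. C2-O9 rises to a double bond, and C7-C6 rises to a double bond while C6-C5 drops to a single bond. In the ring, C4-C11 rises to a double bond, while C4-C10 and C10-C2 drop to single bonds. C10 ends up tetrahedral, bearing the allyl chain and its hydrogen.

B: How high would one put the barrier from the drawing alone?

A: The forecaster reasoned that the aryl group on C4 should hinder the approach of C5 to C10. It expected that neighbour to add a penalty to the barrier of an unsubstituted ring.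

B: And the energy of the product?

A: The forecaster reasoned that the new carbonyl and the new carbon-carbon bond would pay for the lost carbon-oxygen bond and the lost aromatic ring. It expected these terms to nearly cancel. The forecaster judged that conjugation of the aryl group with C4-C11 would tip the product slightly below the ether.

B: Now the calculation.

A: Unless something else is named, an energy here is an electronic energy at ωB97M-V/def2-TZVP on geometries from B3LYP-D3(BJ)/def2-SVP in the gas phase, and a barrier is counted from the reactant at its lowest located minimum. The calculation gives a 39.4 kcal/mol barrier in electronic energy above the reactant at its lowest located minimum at ωB97M-V/def2-TZVP//B3LYP-D3(BJ)/def2-SVP in the gas phase. The blind forecast of 32.0 kcal/mol for the barrier in electronic energy above the reactant at its lowest located minimum at ωB97M-V/def2-TZVP//B3LYP-D3(BJ)/def2-SVP in the gas phase was 7.4 kcal/mol too low.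

B: That is the bare electronic figure. What comes next?

A: With zero-point energy there is a 38.1 kcal/mol barrier in electronic energy with zero-point energy above the reactant at its lowest located minimum at ωB97M-V/def2-TZVP//B3LYP-D3(BJ)/def2-SVP in the gas phase. Going from electronic energy to enthalpy at B3LYP-D3(BJ)/def2-SVP in the gas phase lowers the barrier, counted from the reactant at its lowest located minimum, by 1.7 kcal/mol.

B: And the free energy of activation?

A: That is the free-energy difference between the saddle point and the reactant, the quantity on which a rate depends. The harmonic treatment arrives at a 39.0 kcal/mol barrier in free energy (harmonic, 1 atm) above the reactant at its lowest located minimum at ωB97M-V/def2-TZVP//B3LYP-D3(BJ)/def2-SVP in the gas phase.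

B: What about the low modes?

A: Treated after Grimme, they give a 38.6 kcal/mol barrier in free energy (low modes after Grimme, 1 atm) above the reactant at its lowest located minimum at ωB97M-V/def2-TZVP//B3LYP-D3(BJ)/def2-SVP in the gas phase.

B: And the standard state?

A: The molar standard state comes with a 39.0 kcal/mol barrier in free energy (harmonic, 1 M) above the reactant at its lowest located minimum at ωB97M-V/def2-TZVP//B3LYP-D3(BJ)/def2-SVP in the gas phase and a 38.6 kcal/mol barrier in free energy (low modes after Grimme, 1 M) above the reactant at its lowest located minimum at ωB97M-V/def2-TZVP//B3LYP-D3(BJ)/def2-SVP in the gas phase.

B: Last, the two ends of the step?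

A: Between ether and product the calculation has an 8.7 kcal/mol reaction energy in electronic energy between the separate, relaxed molecules of the two sides at ωB97M-V/def2-TZVP//B3LYP-D3(BJ)/def2-SVP in the gas phase. The blind forecast of -2.0 kcal/mol for the reaction energy in electronic energy between the separate, relaxed molecules of the two sides at ωB97M-V/def2-TZVP//B3LYP-D3(BJ)/def2-SVP in the gas phase was 10.7 kcal/mol too low.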